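`CCC[C:10]1=[C:4](C(=O)OC)[C:7](=[O:3])[C:6](=[O:1])[N:5]1C`

A: N5 carries a methyl group, C10 a propyl chain and C4 the methyl ester group, while C7 and C6 are neighbouring carbonyl carbons and C6 is also bound to N5. The reaction as drawn is `CCC[C:10]1=[C:4](C(=O)OC)[C:7](=[O:3])[C:6](=[O:1])[N:5]1C>>CCC/[C:10]([C:4](C(=O)OC)=[C:7]=[O:3])=[N:5]\C.[C-:6]#[O+:1]`.

B: And the ring itself?

A: The ring of `CCCC1=C(C(=O)OC)C(=O)C(=O)N1C` has five members.

B: Which bonds have to go?

A: N5-C6 and C6-C7 break, so C6 leaves with O1. C4-C10 drops to a single bond, while N5-C10 and C7-C4 each rise to a double bond and C6-O1 rises to a triple bond.

A: The step drawn here, read from left to right, is a loss of carbon monoxide from a pyrrole-2,3-dione to an imidoylketene.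

B: What would one expect from the structures alone?

A: The forecaster reasoned that the link between two carbonyl carbons would be weak. It reasoned that the amide bond N5-C6 would be strengthened by the nitrogen lone pair, so C6-C7 should stretch first. The forecaster pictured one continuous stage through a single transition state, with no pause at a ring-opened intermediate. That transition state was expected to lie midway between reactant and product. The forecaster argued that a strong amide bond would have to be sacrificed before new conjugation could compensate, and it guessed a value for the barrier from that.

B: Then on to the path. On what footing do the numbers stand?

A: Energies are given in electronic energy at B3LYP-D3(BJ)/def2-SVP in the gas phase, unless something else is named, and a barrier is counted from the minimum at the reactant end of the path. Also, by bond order is meant the Wiberg bond order in the IAO basis, by charge the IAO charge.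

B: Which atoms come first?

A: Start at C6 and its two ring bonds: at 3% of the stretch of the path in which the bonds change the electronic energy at B3LYP-D3(BJ)/def2-SVP in the gas phase is 10.3 kcal/mol above the minimum at the reactant end of the path, with N5-C6 at 1.42 Å (bond order 1.05), C6-C7 at 1.73 Å (0.77).

B: Where does the transition state lie?

A: The transition state lies at 56% of the stretch of the path in which the bonds change. The blind forecast that the transition state would be central does not hold: judged by how far the bond changes have come, the transition state is late.

B: How high is it?

A: Computed, the path has a 48.4 kcal/mol barrier in electronic energy above the minimum at the reactant end of the path at B3LYP-D3(BJ)/def2-SVP in the gas phase. Beside it stands a 45.7 kcal/mol barrier in electronic energy above the minimum at the reactant end of the path at ωB97M-V/def2-TZVP//B3LYP-D3(BJ)/def2-SVP in the gas phase. On the height, the blind forecast of 32.0 kcal/mol for the barrier in electronic energy above the minimum at the reactant end of the path at B3LYP-D3(BJ)/def2-SVP in the gas phase lies 16.4 kcal/mol under the calculated value.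

B: How many stages does the path have?

A: The blind forecast that the path would run in one stage holds: the path runs in one stage.

B: Where does each ring bond reach the midpoint of its change?

A: N5-C6 reaches half of its change at 39% of the stretch of the path in which the bonds change, and C6-C7 reaches half of its change at 38% of that stretch. As for the sequence of the two, the blind forecast that C6-C7 would change before N5-C6 along the path stays open: the calculation does not settle it.

B: And beyond the saddle point, what do C6-C7 and N5-C6 look like?

A: Look again at C6: at 99% of the stretch of the path in which the bonds change the electronic energy at B3LYP-D3(BJ)/def2-SVP in the gas phase is 42.2 kcal/mol above the minimum at the reactant end of the path, with N5-C6 at 2.51 Å (bond order 0.11), C6-C7 at 2.85 Å (0.02). The point at 99% of that stretch is not the path's end: its energy stands 4.4 kcal/mol above the minimum at the product end of the path. The calculation gives the step a 37.8 kcal/mol reaction energy in electronic energy between the minima at the two ends of the path at B3LYP-D3(BJ)/def2-SVP in the gas phase. This step's reaction energy is better taken from ωB97M-V/def2-TZVP, which on the same geometries gives +29.1 kcal/mol.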